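Which bonds have to be made and broken in `O=[C:1]=[CH:2]Cl.C1CC([CH:9]=[O:8])C1>>O=[C:1]1[C@H:2](Cl)[C@H:9](C2CCC2)[O:8]1`? Two bonds form, C2-C9 and C1-O8. Nothing is cut outright: C2-C1 drops to a single bond and C9-O8 drops to a single bond.

What do the atoms carry at the start? One reactant, `O=[C:1]=[CH:2]Cl`, is a ketene. Its atom C1 stands between the terminal oxygen and C2, with a double bond on each side, and C2 bears the chlorine and one hydrogen. The other reactant, `[O:8]=[CH:9]C1CCC1`, is an aldehyde. Its atom C9 has a double bond to O8, and it also bears one hydrogen and a cyclobutyl ring.

What does the product look like? The structure `O=[C:1]1[O:8][C@@H:9](C2CCC2)[C@H:2]1Cl` is a beta-lactone, a four-membered ring made of C1, C2, C9 and O8. C1 keeps its terminal oxygen, now the carbonyl oxygen of the ring ester. C2 keeps the chlorine and its hydrogen, and C9 keeps the cyclobutyl ring and its hydrogen. Both C2 and C9 are stereocentres as drawn.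

Where does each ring atom come from? Each reactant brings two atoms: C1 and C2 from the ketene, C9 and O8 from the aldehyde. The ring oxygen is thus the aldehyde oxygen, O8, and the oxygen outside the ring is the one that came with the ketene. No bond of the cyclobutyl ring changes, so the product holds two four-membered rings, one new and one carried along unchanged.

How high is the barrier on the way to this ring?

No structure was relaxed in a solvent: each number there rests on single points at the gas-phase geometries and is set against the gas phase; energies are electronic, at B3LYP-D3(BJ)/def2-SVP, the barrier counted from the complex of the two partners; 0.5 kcal/mol or less counts as about the same. The calculation finds a barrier of 19.3 kcal/mol in the gas phase.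

The conductor-like model lowers the barrier by 2.0 kcal/mol in acetonitrile and lowers it by 1.0 kcal/mol in toluene. SMD lowers the barrier by 2.9 kcal/mol in acetonitrile and lowers it by 1.6 kcal/mol in toluene. Between the conductor-like model and SMD the barrier differs most for acetonitrile: by 0.9 kcal/mol, SMD's being the lower.

Charges are IAO charges. The labelled atoms are C1, the ketene carbon bearing the terminal oxygen; C2, the carbon bearing the chlorine; C9, the aldehyde carbon; and O8, the aldehyde oxygen; at them C2-C9 and C1-O8 form, and C2-C1 and C9-O8 drop to single bonds. The labelled atoms bear about as much charge, whatever its sign, at the transition state as at the reactant end of the path. Take 100 steps computed alike whose labelled atoms bear about as much charge, signs aside, at the transition state: acetonitrile in the conductor-like model lowers the barrier in 51 of them, leaves it about the same in 33 and raises it in 16; this step is among the 51 with the lower barrier; in SMD acetonitrile lowers this step's barrier.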